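Looking at `Clc1c(cc(cc1)Cn1n(c2c(c1=O)cc(Cl)cc2)C[C@:9]([NH2+:8]CCC)([O-:10])OC)Cl.c1c[c:5](=[O:3])[nH:6]cc1>>O(C)[C@:9]([OH:10])([NH:8]CCC)Cn1c2ccc(Cl)cc2c(=O)n1Cc1ccc(c(c1)Cl)Cl.[n:6]1cccc[c:5]1[OH:3]`, what happens to the protons, how high does the barrier lie, and where does H6 sit at the transition state?

The forecaster pictured the pyridone as a bridge across the charged adduct. It reasoned that the charge-separated reactant should be very high in energy in the gas phase. The forecaster argued that a bare alkoxide beside an ammonium centre would have nothing to stabilise it beyond its weak contacts. It reasoned that cancelling those charges should release a great deal of energy. The cost of changing the tautomer of the pyridone was thought to be minor beside that gain. The forecaster concluded that the barrier from the charged minimum should be very small. As for H6, the forecaster reasoned that the alkoxide should pull it hard, since the charge would be concentrated there. It expected H6 to stand beyond the midpoint at the highest point of the climb. The forecaster reasoned that the strongly basic oxygen should place H6 nearer to O10 than to N6.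

What happens here is a proton relay by way of 2-pyridone that turns a zwitterionic tetrahedral adduct into the neutral form.

Let us now read the drawing slowly. In the substrate, N8 carries a formal plus charge and H8, and O10 carries a formal minus charge; both sit on C9, which also bears a methoxy group and a methylene group. In the pyridone, N6 carries H6, and O3 is the carbonyl oxygen on C5. In the products, the former H6 sits on O10 and the former H8 sits on O3, and N6 has lost its hydrogen. So two bonds form, O10-H6 and H8-O3, and two break, N8-H8 and N6-H6.

The origin of both energies and geometries is a neural network potential, OrbMol v2. Energies are gas-phase electronic energy, measured from the starting minimum; in that minimum the molecules form one complex.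

Now for the height you asked about. The computation gives a barrier of 5.3 kcal/mol. The blind guess of 3.0 kcal/mol for the barrier was 2.3 kcal/mol too low. The barrier starts from one arrangement and conformer of the partners, and a lower one may exist.

Let us take H8 next, and keep H6 for the end. On its nitrogen side the geometry holds N8-H8 measuring 1.04 Å at the reactant end of the path, and then N8-H8 measuring 1.19 Å in the transition state. On its oxygen side stand H8-O3 measuring 1.00 Å at the product end of the path and H8-O3 measuring 1.32 Å at the saddle point.

GFN2-xTB supplied the Wiberg bond orders. For H8, the saddle point carries a bond order of 0.55 for N8-H8 in the transition structure and a bond order of 0.33 for H8-O3. For H6, it carries a bond order of 0.41 for N6-H6 and a bond order of 0.46 for O10-H6. The heavy atoms around them carry a bond order of 1.13 for C9-O10 and a bond order of 1.34 for O3-C5.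

Now to your last question, the place of H6. Its nitrogen side shows an N6-H6 separation of 1.05 Å in the path's first minimum and N6-H6 measuring 1.30 Å at the transition state. The guess of 1.33 Å for N6-H6 lay 0.03 Å too long. Its oxygen side shows O10-H6 of length 0.99 Å at the end of the path and O10-H6 measuring 1.18 Å at the saddle. The forecast of 1.16 Å for O10-H6 lay 0.02 Å too short. The potential approximates ωB97M-V in def2-TZVPD. To match DFT on like steps, the energy of the saddle point was lowered by three tenths of a kcal/mol. The electronic energies contain no zero-point energy, while a hydrogen moves in this step.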